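Notes on this step, `[H]/N=[CH:7]/[CH2:5][CH:6]=[O:4]>>[H]/N=[CH:7]/[O:4][CH:6]=[CH2:5]`: as drawn, the methylene carbon C5 carries an aldehyde group on one side and an imine group on the other. The steps of its class are taken from two public data sets and computed anew: those in which the same pattern of bonds between the same elements forms, breaks and changes in order.

The reactant is an open chain of three carbons, with no ring anywhere and no formal charge. C7 is the imine carbon: it bears one hydrogen and a double bond to a nitrogen, and that nitrogen bears one hydrogen of its own. C6 is the aldehyde carbon: it bears one hydrogen and a double bond to O4. C5 bears two hydrogens and links the two ends of the chain through single bonds to C6 and C7. No alkyl or aryl group stands on any reacting atom, so the four atoms that take part, C5, C6, C7 and O4, carry hydrogens and the imine nitrogen and nothing else.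

Four bonds change among those atoms. C5-C7 breaks, which takes the imine carbon off the methylene carbon. C7-O4 forms, which puts that same carbon on the aldehyde oxygen. C5-C6 rises to a double bond, and C6-O4 drops to a single bond. At the saddle point C5, C6, O4 and C7 form a ring of four atoms. The imine group is carried across whole: its carbon-nitrogen double bond is drawn on both sides of the arrow, and no hydrogen changes its atom. What is new in the product, `[H]/N=[CH:7]/[O:4][CH:6]=[CH2:5]`, is an oxygen bridge: O4 now bears C6 and C7, and C5 is a terminal methylene end on a vinyl group.

On geometries from B3LYP-D3(BJ)/def2-SVP throughout: electronic energies in the gas phase, with barriers from the minimum at the reactant end of the path. At B3LYP/def2-SVP this step's barrier is 69.7 kcal/mol, at B3LYP-D3(BJ)/def2-SVP 69.4 kcal/mol: a move by -0.3 kcal/mol. That move has a median of +0.3 kcal/mol in its class (241 steps computed alike) and runs from -0.4 kcal/mol to +0.7 kcal/mol in eight of ten: this step lies inside that span. A small median move, +0.3 kcal/mol: what counts on a next step of this class computed alike is the allowance, 0.7 kcal/mol around the barrier at B3LYP/def2-SVP with the median added: it held in eight of ten or more of these steps. For this step too the sum came within the allowance: 70.0 kcal/mol, 0.6 kcal/mol from its barrier at B3LYP-D3(BJ)/def2-SVP; taken as it is, the barrier at B3LYP/def2-SVP misses that at B3LYP-D3(BJ)/def2-SVP by 0.3 kcal/mol; this step is one of the 241 steps counted.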